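Read from `C=C(C)[C:6](O)=[O:1].N[CH:5]([OH:8])[CH3:9]>>N[CH:5]=[O:8].C=C(C)[C:6](O)([OH:1])[CH3:9]`, the bonds to be made are C9-C6 and H8-O1, and the bonds to be broken are C5-C9 and O8-H8. Sorted by what happens to the bonds, this step stands with steps that start from two molecules, from a public data set, recomputed at one level, in which likewise a carbon-carbon bond forms, a hydrogen-oxygen bond forms, a carbon-carbon bond breaks, a hydrogen-oxygen bond breaks, a carbon-oxygen single bond becomes a double bond and a carbon-oxygen double bond becomes a single bond. For the class it counts which bonds change and which of them share an atom, nothing else in the molecules; no member has more than 10 non-hydrogen atoms.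

What are the two molecules? The acid `C=C(C)[C:6](=[O:1])O` is a carboxylic acid of four carbons. Its carboxyl carbon C6 carries O1 as a doubly bonded oxygen, a hydroxyl group and an alkenyl carbon, and that alkenyl carbon bears a methyl group and a terminal methylene. The other molecule, `[CH3:9][CH:5](N)[OH:8]`, is an amino alcohol of two carbons. Its carbon C5 carries an amino group, a hydrogen, the hydroxyl oxygen O8 with its hydrogen H8, and the methyl carbon C9. None of the structures carries a formal charge.

Which atoms exchange what? The methyl carbon C9 changes its partner from C5 to C6, and H8 changes its partner from O8 to O1. On the oxygen side, C5-O8 rises to a double bond and C6-O1 drops to a single bond.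

How do the reacting atoms stand to one another at the saddle point? There they form a ring of six atoms: C5, O8, H8, O1, C6 and C9.

What is new in the products? One product is formamide, `N[CH:5]=[O:8]`, where C5 bears a doubly bonded O8 beside its amino group and hydrogen. The other, `C=C(C)[C:6]([CH3:9])(O)[OH:1]`, has five carbons, and its C6 bears two hydroxyl groups, one of them new with H8-O1, along with the methyl carbon C9 and the alkenyl carbon.

The two barriers told here count from the separated molecules; in this class two molecules meet at the saddle point; all at B3LYP-D3(BJ)/def2-SVP, geometries and harmonic frequencies too, as ideal gases at 298.15 K and 1 atm each. From electronic to Gibbs free energy a barrier adds three changes: zero-point energy, thermal enthalpy, and entropy times minus the temperature. This step's barrier goes from 57.3 kcal/mol in electronic energy to 65.6 kcal/mol in free energy: by +8.3 kcal/mol. At the saddle point the two partners travel and tumble as one body; the free motion that is lost shows in the entropy term, +12.5 kcal/mol by itself. 109 steps counted for the class: a median correction of +10.8 kcal/mol, four in five between +9.4 kcal/mol and +12.7 kcal/mol; this step's correction lies under that range. An estimate for a further step of the class: its electronic barrier and 10.8 kcal/mol on top, give or take 1.9 kcal/mol; at least four counted steps in five bear that out. On this step the rule predicts 68.1 kcal/mol, the calculation finds 65.6 kcal/mol, 2.5 kcal/mol away, outside the margin. B3LYP-D3(BJ)/def2-SVP puts this step's electronic barrier too low: on the same geometries ωB97M-V/def2-TZVP gives 69.3 kcal/mol.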